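Start with what is drawn, and trust nothing else yet. In `[CH:7]#[N+:4][CH2-:3]` the three heavy atoms run C7, N4, C3. C7 carries one hydrogen and a triple bond to N4, N4 bears the formal positive charge, and C3 is a methylene end with the formal negative charge. In `COC(OC)[C:6]#[CH:2]` the triple bond joins C2, which carries one hydrogen, to C6, which carries the dimethoxymethyl group: a carbon with one hydrogen and two methoxy groups. That group is the one substituent standing on any of the four carbons that must react.

What has to be settled is the pairing, since each end of the first molecule must find a carbon of the alkyne, and there are two ways to arrange that. Path 2 pairs C7 with C6 and C3 with C2: `[CH:7]#[N+:4][CH2-:3].COC(OC)[C:6]#[CH:2]>>COC(OC)[C:6]1=[CH:2][CH2:3][N:4]=[CH:7]1`. Two new bonds, C7-C6 and C3-C2, form, and C6 with its group ends up bonded to C7. Path 1 pairs C7 with C2 and C3 with C6: `[CH:7]#[N+:4][CH2-:3].COC(OC)[C:6]#[CH:2]>>COC(OC)[C:6]1=[CH:2][CH:7]=[N:4][CH2:3]1`. Here C7-C2 and C3-C6 form, and C6 with its group ends up bonded to the methylene carbon C3. In both drawn products C2 and C6 remain bonded, now by a double bond, and C7-N4 has likewise dropped from a triple to a double bond. Either way a five-membered ring results.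

Which pairing would one bet on from the drawings alone? The forecaster reasoned, probably mistakenly, that the occupied orbital of the first molecule would be concentrated on C3 (in this nitrile ylide that orbital is usually held to be largest on C7). It reasoned that the vacant orbital of the alkyne would have its largest lobe on C2. The forecaster thought that the inductive pull of the dimethoxymethyl group would make C2 the more electrophilic end. That orbital match would place a bond between C3 and C2, on path 2. The forecaster argued that the size of the group would point the same way. It reasoned that on path 1 C3 would have to approach C6 past the group. On path 2 the small carbon C7 would meet C6 instead. The forecaster expected that path 2 would have the lower barrier.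

The level here is ωB97M-V/def2-TZVP//B3LYP-D3(BJ)/def2-SVP in the gas phase and the kind of energy electronic energy, save where another is named; a barrier is measured from the separated molecules. On the two barriers, the blind forecast that path 2 would have the lower barrier does not hold: the barrier in electronic energy above the separated molecules at ωB97M-V/def2-TZVP//B3LYP-D3(BJ)/def2-SVP in the gas phase on path 2, 6.7 kcal/mol, and that on path 1, 6.3 kcal/mol, are about the same.

What has to be known next is the shape of each saddle point: how long are the forming bonds, and how far have they come? By bond order is meant the Wiberg bond order in the IAO basis, at B3LYP-D3(BJ)/def2-SVP.

Take path 2 and ask whether its two forming distances are alike. C3-C2 at the transition state of path 2, 2.55 Å, is longer than C7-C6, 2.38 Å. Does a gap in distance mean a gap in progress? By bond order, C7-C6 stands at 19% of its change in bond order at the transition state of path 2, and C3-C2 stands at 19% of its change in bond order. C3-C2 and C7-C6 are about equally far along at the transition state of path 2.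

The same two questions go to path 1. C7-C2 at the transition state of path 1, 2.46 Å, and C3-C6, 2.46 Å, are about the same. By bond order, C7-C2 stands at 19% of its change in bond order at the transition state of path 1, and C3-C6 stands at 19% of its change in bond order. At the transition state of path 1, C7-C2 and C3-C6 are about equally far along.

How wide, then, is the gap between the barriers? The barrier in electronic energy above the separated molecules at ωB97M-V/def2-TZVP//B3LYP-D3(BJ)/def2-SVP in the gas phase of path 1 and that of path 2 lie 0.4 kcal/mol apart, which counts as about the same. Can one path be named ahead of the other? Path 1 and path 2 lie too close to name a winner.

Three checks remain. Where along the way do the saddle points stand? The transition state is early in both paths. Do the two products differ in energy? The reaction energy in electronic energy between the separate, relaxed molecules of the two sides at ωB97M-V/def2-TZVP//B3LYP-D3(BJ)/def2-SVP in the gas phase on path 2, -98.2 kcal/mol, and that on path 1, -98.6 kcal/mol, are about the same. And what do the energies at the level of the optimised geometries say? The barrier in electronic energy above the separated molecules at B3LYP-D3(BJ)/def2-SVP in the gas phase on path 2, 4.3 kcal/mol, and that on path 1, 3.5 kcal/mol, are about the same.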